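`CCOC(=O)[C:1](COC/[CH:3]=[CH:7]/[CH:5]=[CH2:6])=[CH2:2]`

Notes to self. Two bonds to make, C6-C2 and C3-C1, in `CCOC(=O)[C:1](COC/[CH:3]=[CH:7]/[CH:5]=[CH2:6])=[CH2:2]>>CCOC(=O)[C@:1]12COC[C@H:3]1[CH:7]=[CH:5][CH2:6][CH2:2]2`. Nothing is drawn as breaking outright. C2-C1 drops to a single bond, C6-C5 drops to a single bond, C7-C3 drops to a single bond, and C5-C7 rises to a double bond. The product as drawn has a six-membered carbocycle fused to a five-membered ring that holds the ring oxygen, with the ester group on a fusion carbon. The step drawn here, read from left to right, is an intramolecular Diels-Alder reaction.

The saddle point and the minima on both sides were optimised at B3LYP-D3(BJ)/def2-SVP, gas phase; every other level here is a single point on those structures. The saddle point is cis, and s-cis for the carbonyl group on C1. Open questions for this step: how high is the barrier at each level, what is the reaction energy at each, and how far does each barrier sit from the value at the geometry's own level?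

Convention before any energy: unless something else is named, an energy here is an electronic energy at B3LYP-D3(BJ)/def2-SVP in the gas phase, and a barrier is counted from the reactant at its lowest located minimum. At the geometry's own level, the calculation gives a barrier of 18.3 kcal/mol in electronic energy above the reactant at its lowest located minimum at B3LYP-D3(BJ)/def2-SVP in the gas phase. The same functional on a different basis set yields a barrier of 17.1 kcal/mol in electronic energy above the reactant at its lowest located minimum at B3LYP-D3(BJ)/6-31G(d)//B3LYP-D3(BJ)/def2-SVP in the gas phase. Staying on that basis set with a different functional, the saddle point sits at a barrier of 20.2 kcal/mol in electronic energy above the reactant at its lowest located minimum at M06-2X/6-31G(d)//B3LYP-D3(BJ)/def2-SVP in the gas phase. The two levels left share a basis set. The first of them yields a barrier of 17.9 kcal/mol in electronic energy above the reactant at its lowest located minimum at PBE0-D3(BJ)/def2-TZVP//B3LYP-D3(BJ)/def2-SVP in the gas phase. The other one comes out with a barrier of 24.6 kcal/mol in electronic energy above the reactant at its lowest located minimum at ωB97X-D/def2-TZVP//B3LYP-D3(BJ)/def2-SVP in the gas phase.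

Now the two ends of the path, level by level in the same sequence. The geometry's own level has a -34.9 kcal/mol reaction energy in electronic energy between the separate, relaxed molecules of the two sides at B3LYP-D3(BJ)/def2-SVP in the gas phase. Next stands a -35.4 kcal/mol reaction energy in electronic energy between the separate, relaxed molecules of the two sides at B3LYP-D3(BJ)/6-31G(d)//B3LYP-D3(BJ)/def2-SVP in the gas phase. The third entry is a -40.5 kcal/mol reaction energy in electronic energy between the separate, relaxed molecules of the two sides at M06-2X/6-31G(d)//B3LYP-D3(BJ)/def2-SVP in the gas phase. Then comes a -41.0 kcal/mol reaction energy in electronic energy between the separate, relaxed molecules of the two sides at PBE0-D3(BJ)/def2-TZVP//B3LYP-D3(BJ)/def2-SVP in the gas phase. The list closes with a -38.0 kcal/mol reaction energy in electronic energy between the separate, relaxed molecules of the two sides at ωB97X-D/def2-TZVP//B3LYP-D3(BJ)/def2-SVP in the gas phase.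

Back to the barrier, now as shifts against the geometry's own level. Changing the basis set and keeping the functional: in electronic energy in the gas phase, the change from B3LYP-D3(BJ)/def2-SVP to B3LYP-D3(BJ)/6-31G(d)//B3LYP-D3(BJ)/def2-SVP lowers the barrier, counted from the reactant at its lowest located minimum, by 1.2 kcal/mol. For the different functional on that basis set, in electronic energy in the gas phase, the change from B3LYP-D3(BJ)/def2-SVP to M06-2X/6-31G(d)//B3LYP-D3(BJ)/def2-SVP raises the barrier, counted from the reactant at its lowest located minimum, by 1.9 kcal/mol. Then the pair with the shared basis set: in electronic energy in the gas phase, the change from B3LYP-D3(BJ)/def2-SVP to PBE0-D3(BJ)/def2-TZVP//B3LYP-D3(BJ)/def2-SVP moves the barrier, counted from the reactant at its lowest located minimum, by 0.4 kcal/mol, which counts as about the same. For the second of the pair, in electronic energy in the gas phase, the change from B3LYP-D3(BJ)/def2-SVP to ωB97X-D/def2-TZVP//B3LYP-D3(BJ)/def2-SVP raises the barrier, counted from the reactant at its lowest located minimum, by 6.3 kcal/mol.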